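`C[N+:5]([C-:4](C1CC1)[CH:2]=[CH2:3])=[CH2:6]>>C[N:5]1[C:4](C2CC2)=[CH:2][CH2:3][CH2:6]1`

`C[N+:5]([C-:4](c1ccccc1F)[CH:2]=[CH2:3])=[CH2:6]>>C[N:5]1[C:4](c2ccccc2F)=[CH:2][CH2:3][CH2:6]1`

One class holds both reactions shown: taken from left to right as drawn, either one is a 1,5-electrocyclisation of a C-vinyl azomethine ylide.

The single change between the two is the group on C4: a cyclopropyl ring in the cyclopropyl member, a 2-fluorophenyl ring in the 2-fluorophenyl member. The left-hand side of each reaction is an open-chain azomethine ylide. N5 carries a formal positive charge, a methyl group and a double bond to the methylene carbon C6. C4, bonded to N5, carries the formal negative charge, the varied group and a vinyl group made up of C2 and its terminal carbon C3. The right-hand side is a neutral five-membered ring with one nitrogen atom. One new bond forms between the two sides, C6-C3, and it closes the ring. No pair of atoms loses its connection, and the two formal charges are gone. C2-C3 drops to a single bond, N5-C6 drops to a single bond, and C4-C2 rises to a double bond. The varied group sits directly on C4 on each side, so it stands on an atom whose bonds change: C4 is one end of C4-C2 and is bonded to N5. C4 is neither end of C6-C3.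

The same structures, optimised at B3LYP-D3(BJ)/def2-SVP, are used for both kinds of energy, and the harmonic frequencies come from that level; both reaction energies are defined alike: the difference between the reactant and the product, each at its lowest located minimum, with the left-hand side subtracted; lower means further towards the negative; at 1.0 kcal/mol or less apart, two reaction energies are too close to call; the level B3LYP-D3(BJ)/def2-SVP and the gas phase are common to the four reaction energies; the conditions behind a free energy are an ideal gas at 1 atm for each molecule, and 298.15 K. The reaction energies in electronic energy are -38.6 kcal/mol (the cyclopropyl member) and -36.6 kcal/mol (the 2-fluorophenyl member): a difference of 2.0 kcal/mol, and the cyclopropyl member lies lower. In free energy, -36.4 kcal/mol is computed as the reaction energy of the cyclopropyl member, -34.1 kcal/mol as that of the 2-fluorophenyl member; the difference comes to 2.3 kcal/mol, and the lower value belongs to the cyclopropyl member. The 2-fluorophenyl member's reaction energy less the cyclopropyl member's equals the energy of an exchange on paper, in which the 2-fluorophenyl member's reaction runs forwards and the cyclopropyl member's backwards. As the kind of energy changes, the cyclopropyl member's reaction energy shifts by +2.2 kcal/mol, the 2-fluorophenyl member's by +2.5 kcal/mol; with its sign, the difference is +2.0 kcal/mol before and +2.3 kcal/mol after the change, 0.3 kcal/mol apart. From 112 reactions of this class 154 pairs were formed and counted: 0.3 kcal/mol is the median size of a difference's change, 2.7 kcal/mol that of a reaction energy's shift; in eight pairs out of ten the change is 0.8 kcal/mol or less; of 132 pairs with a lower member in electronic energy, that member is still the lower in free energy in 125, the other one in none, and the call is too close in 7; this pair is one of the pairs counted for the class. If a pair is a new one of this class, take the difference in free energy to be its value in electronic energy: within 0.8 kcal/mol of that value eight times out of ten; in 125 of the 132 ranked pairs the lower member stays the same; single reaction energies are shifted at least twice as much, 2.7 kcal/mol against 0.3 kcal/mol in the median; the accuracy of the harmonic treatment is not what these counts test. This pair's own difference changes by 0.3 kcal/mol between the two settings, within the rule's 0.8 kcal/mol; and the cyclopropyl member keeps the lower reaction energy from electronic energy to free energy.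

How often such an estimate holds was counted on some computed cases of the class; for further cases it may hold less often.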